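Groups at the reacting atoms, straight off the drawing: `c1ccc([N+:3](=[CH2:9])[O-:2])cc1.C1[CH:8]=[CH:5]1>>c1ccc([N:3]2[CH2:9][C@@H:8]3C[C@@H:5]3[O:2]2)cc1`. As drawn, from left to right, this step is a 1,3-dipolar cycloaddition of a nitrone to an alkene. Left side, two molecules. The nitrone `[CH2:9]=[N+:3]([O-:2])c1ccccc1` has a phenyl ring on N3, and N3 carries the formal plus charge. N3 is double-bonded to C9 and single-bonded to O2, which carries the formal minus charge. C9 is a methylene end, with two hydrogens as its only other neighbours. The alkene is cyclopropene, `[CH:5]1=[CH:8]C1`: C8 and C5 are joined by the double bond, each has one hydrogen, and one unlabelled methylene group is bonded to both of them, closing the three-membered ring. Right side, one molecule, `c1ccc([N:3]2[CH2:9][C@@H:8]3C[C@@H:5]3[O:2]2)cc1`, with no formal charges on it. New on this side are C9-C8 and O2-C5, the two bonds that form. C9-N3 drops to a single bond, and C8-C5 drops to a single bond. N3 now has three single bonds, to the phenyl ring, to C9 and to O2. Besides the phenyl ring, the product has two rings: a five-membered ring with its nitrogen and oxygen bonded to each other, sharing one carbon-carbon edge with a three-membered ring. The geometries come from B3LYP-D3(BJ)/def2-SVP and stay the same at both levels; all energies are electronic energies in the gas phase; reaction energies are differences between the separate, relaxed molecules of the two sides. The reaction energy of this step is -61.4 kcal/mol at B3LYP-D3(BJ)/def2-SVP, -54.0 kcal/mol at B3LYP-D3(BJ)/def2-TZVP: a shift of +7.4 kcal/mol. Over 482 counted steps of this class, the shift has its median at +7.3 kcal/mol; +6.2 kcal/mol to +8.4 kcal/mol holds eight of ten; this step is among those counted and lies inside that span. For a further step in this class, the class's rule gives its reaction energy at B3LYP-D3(BJ)/def2-TZVP as the one at B3LYP-D3(BJ)/def2-SVP plus 7.3 kcal/mol; the margin is 1.1 kcal/mol (how far the span above reaches from its median); such a margin covers the move from one level to the other and says nothing of the error left at the second. Applied to this step, the rule turns -61.4 kcal/mol into -54.1 kcal/mol (plus 7.3 kcal/mol); the value computed at B3LYP-D3(BJ)/def2-TZVP is -54.0 kcal/mol; the difference, 0.1 kcal/mol, is inside the margin.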